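`C=C/[CH:3]=[CH:1]\[CH:9]=[CH:7]/[CH2:8]C1CCC1>>C=C[CH2:3]/[CH:1]=[CH:9]\[CH:7]=[CH:8]\C1CCC1`

`C=C/[CH:3]=[CH:1]\[CH:9]=[CH:7]/[CH2:8]C(N)=O>>C=C[CH2:3]/[CH:1]=[CH:9]\[CH:7]=[CH:8]\C(N)=O`

As drawn, from left to right, either reaction is a [1,5]-sigmatropic hydrogen shift.

The cyclobutyl member and the carbamoyl member share one backbone: an open chain of seven carbons with three double bonds, each separated from the next by one single bond. Reading from the free end, a vinyl group sits on C3, C3 is double-bonded to C1, C1 is singly bonded to C9, C9 is double-bonded to C7, and C7 is singly bonded to C8. C8 closes the chain as a saturated carbon that carries H8. The bond changes are the same in both: the H8-C3 bond forms and the H8-C8 bond breaks, and H8 passes from one end of the five-carbon stretch to the other. In the same step, C8-C7 and C9-C1 rise to double bonds, while C7-C9 and C1-C3 drop to single bonds. The one group that differs sits on C8, the atom whose bond to H8 breaks: a four-membered carbon ring joined through one ring carbon in the cyclobutyl member, and a primary amide joined through its carbonyl carbon in the carbamoyl member. Each product has the vinyl group on C3, now a methylene carbon holding the former H8, and a diene running from C1 to C8, with the varied group on C8.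

Either member's barrier starts from the reactant at its lowest located minimum; electronic energy and the gas phase apply to every barrier here; no lower barrier is named where the two lie within 1.0 kcal/mol; each structure is the one optimised at B3LYP-D3(BJ)/def2-SVP, whatever the level of its energy.

The barriers at B3LYP-D3(BJ)/def2-SVP are 39.7 kcal/mol for the cyclobutyl member and 37.6 kcal/mol for the carbamoyl member; between the two lies a gap of 2.1 kcal/mol, the carbamoyl member being the lower.

At B3LYP-D3(BJ)/def2-TZVP one finds a barrier of 41.0 kcal/mol for the cyclobutyl member and of 39.5 kcal/mol for the carbamoyl member; the carbamoyl member's is the lower by 1.5 kcal/mol.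

Between B3LYP-D3(BJ)/def2-SVP and B3LYP-D3(BJ)/def2-TZVP the two barriers move by +1.3 kcal/mol (the cyclobutyl member) and +1.9 kcal/mol (the carbamoyl member); the gap, the carbamoyl member's barrier less the cyclobutyl member's, goes from -2.1 kcal/mol to -1.5 kcal/mol: a move of 0.6 kcal/mol.

For the 243 pairs counted in this class, which 139 reactions make up, a gap moves by 0.2 kcal/mol in the median where a barrier moves by 1.5 kcal/mol (sizes alone), and by 0.4 kcal/mol or less in eight pairs of ten; 113 of the pairs have a gap that is called at B3LYP-D3(BJ)/def2-SVP: at B3LYP-D3(BJ)/def2-TZVP the order is kept in 102 of these, turned round in none and too close to call in 11; the class's count takes in this pair too.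

When a further pair of the class is taken up, take the gap at B3LYP-D3(BJ)/def2-SVP as the estimate of the gap at B3LYP-D3(BJ)/def2-TZVP, usually to within 0.4 kcal/mol; the barriers themselves move at least twice as far: 1.5 kcal/mol in the median against 0.2 kcal/mol; these numbers leave aside how near either level comes to the truth.

This pair's gap moves by 0.6 kcal/mol, beyond the allowance of 0.4 kcal/mol; and the order stands: the lower barrier is the carbamoyl member's at B3LYP-D3(BJ)/def2-SVP and at B3LYP-D3(BJ)/def2-TZVP.

How often such an estimate holds was counted on some computed cases of the class; for further cases it may hold less often.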